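`COC/[CH:8]=[CH:4]/[CH:3]=[CH:5]/C.FC(F)[CH:6]=[O:2]`

The question is how high the barrier of this step is and how that number changes with the level of theory. C8 and C5 are the two ends of a diene: C8 carries a methoxymethyl group and C5 carries a methyl group. The partner is an aldehyde, in which the carbonyl carbon C6 carries a difluoromethyl group and is double-bonded to O2. The step as drawn is `COC/[CH:8]=[CH:4]/[CH:3]=[CH:5]/C.FC(F)[CH:6]=[O:2]>>COC[C@@H:8]1[CH:4]=[CH:3][C@H:5](C)[O:2][C@@H:6]1C(F)F`.

The step drawn here, read from left to right, is a hetero-Diels-Alder reaction of a diene with a heterodienophile.

Two bonds form, C8-C6 and C5-O2. C4-C3 rises to a double bond, while C8-C4, C3-C5 and C6-O2 each drop to a single bond. The atoms C8, C4, C3, C5, O2 and C6 thereby close a six-membered ring. At the transition state the reacting atoms form a ring of six atoms, and its shape is endo, with the difluoromethyl group as the reference group.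

What would the structures alone lead one to estimate? The forecaster reasoned that the strong carbonyl pi bond would put the barrier above that of all-carbon cases. It reasoned that the two fluorines would lower the carbonyl's accepting orbital and narrow the gap to the diene's donor orbital. The forecaster assumed that turning the diene cisoid would cost energy, to be folded into the barrier. For the overall energy, one would expect two pi bonds to be traded for two sigma bonds, one of them a strong carbon-oxygen bond. The forecaster expected a reaction well downhill but less so than an all-carbon cycloaddition, because a carbonyl pi bond would be sacrificed.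

How high, then, is the saddle point above the two molecules? Energies are given in electronic energy at ωB97M-V/def2-TZVP//B3LYP-D3(BJ)/def2-SVP in the gas phase and a barrier is counted from the separated molecules, unless something else is named. The calculation gives a barrier that comes to 16.0 kcal/mol above the separated molecules, in electronic energy at ωB97M-V/def2-TZVP//B3LYP-D3(BJ)/def2-SVP in the gas phase. The blind forecast of 23.0 kcal/mol for the barrier in electronic energy above the separated molecules at ωB97M-V/def2-TZVP//B3LYP-D3(BJ)/def2-SVP in the gas phase turned out 7.0 kcal/mol too high.

Turning to the level of theory, the barrier in electronic energy above the separated molecules in the gas phase, always with the saddle point and the minima on both sides as optimised at B3LYP-D3(BJ)/def2-SVP, comes to 9.0 kcal/mol at B3LYP-D3(BJ)/def2-SVP, 13.5 kcal/mol at M06-2X/6-311+G(d,p), 15.8 kcal/mol at ωB97X-D/6-311+G(d,p), 18.5 kcal/mol at ωB97X-D/def2-TZVP and 16.0 kcal/mol at ωB97M-V/def2-TZVP. Each of these values can also be read as a shift. First, set against B3LYP-D3(BJ)/def2-SVP, M06-2X/6-311+G(d,p)//B3LYP-D3(BJ)/def2-SVP raises the barrier, counted from the separated molecules, by 4.5 kcal/mol; both barriers are in electronic energy in the gas phase. Next, set against B3LYP-D3(BJ)/def2-SVP, ωB97X-D/6-311+G(d,p)//B3LYP-D3(BJ)/def2-SVP raises the barrier, counted from the separated molecules, by 6.8 kcal/mol; both barriers are in electronic energy in the gas phase. Lastly, set against B3LYP-D3(BJ)/def2-SVP, ωB97X-D/def2-TZVP//B3LYP-D3(BJ)/def2-SVP raises the barrier, counted from the separated molecules, by 9.5 kcal/mol; both barriers are in electronic energy in the gas phase.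

What remains is where the step leads. The step shows a -27.7 kcal/mol reaction energy between the minima at the two ends of the path, in electronic energy at ωB97M-V/def2-TZVP//B3LYP-D3(BJ)/def2-SVP in the gas phase. It also shows a -25.6 kcal/mol reaction energy between the minima at the two ends of the path, in electronic energy at B3LYP-D3(BJ)/def2-SVP in the gas phase. The step likewise shows a -34.4 kcal/mol reaction energy between the separate, relaxed molecules of the two sides, in electronic energy at ωB97M-V/def2-TZVP//B3LYP-D3(BJ)/def2-SVP in the gas phase. The blind forecast of -27.0 kcal/mol for the reaction energy in electronic energy between the separate, relaxed molecules of the two sides at ωB97M-V/def2-TZVP//B3LYP-D3(BJ)/def2-SVP in the gas phase turned out 7.4 kcal/mol too high.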